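On the alkene in `[N-:9]=[N+:7]=[O:4].C[C:8](C1OCCO1)=[CH2:3]>>C[C@@:8]1(C2OCCO2)[O:4][N:7]=[N:9][CH2:3]1`, C8 carries a methyl group and a dioxolane ring, attached through the ring carbon that stands between the two ring oxygens. C3, the other alkene carbon, is a methylene end with two hydrogens and no further group. The second molecule is nitrous oxide, a chain of three atoms: N9 at one end with a formal negative charge, N7 in the middle with a formal positive charge, and O4 at the other end, with N7 doubly bonded to each neighbour. The two ends of this chain add across the carbon-carbon double bond: O4-C8 forms at the substituted carbon and N9-C3 forms at the methylene end. C8-C3 drops to a single bond, and O4-N7 drops to a single bond. The product holds a new ring of five atoms, one oxygen, two nitrogens and two carbons, and its formal charges are gone. O4 now bears two single bonds, one to C8 and one to N7; C3 is now a ring methylene bonded to N9; and C8 has become a stereocentre with four different neighbours. 32 reactions that we have computed ourselves make up a card (the numbers of one class's reactions, counted together) of this reaction's class: each is, as drawn, a 1,3-dipolar cycloaddition of nitrous oxide to an alkene; all of them pair nitrous oxide with N-allylmaleimide, or a monosubstituted or 1,1-disubstituted alkene; the card takes, of each reaction, the path that bonds the substituted carbon of the alkene to the oxygen end of the dipole. Measured from the separated molecules, every barrier here is an electronic energy at ωB97M-V/def2-TZVP//B3LYP-D3(BJ)/def2-SVP in the gas phase. From 27.0 kcal/mol to 28.4 kcal/mol run the middle eight tenths of the card's barriers; the median of all is 27.8 kcal/mol. Estimating each member by the median of all the others gives a mean absolute error of 0.6 kcal/mol, and 97% of the members come out within two kcal/mol. For this reaction the estimate, the median of the other members, is 27.8 kcal/mol. For this reaction the calculation gives a barrier of 27.4 kcal/mol. This barrier lies inside the span in which eight of ten of the card's barriers lie. At 0.4 kcal/mol too high, the estimate's miss is smaller than the card's mean error of 0.6 kcal/mol. At the saddle point, the card has O4-C8 between 2.11 Å and 2.23 Å in eight of ten reactions and estimates 2.13 Å; calculated: 2.12 Å; the card has N9-C3 between 1.91 Å and 2.01 Å in eight of ten reactions and estimates 1.97 Å; calculated: 2.00 Å.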